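Read from the structures as drawn, the two partners of this step carry their substituents directly on the reacting atoms. In `CC(=O)[C:6]#[N+:5][O-:4]` an acetyl group sits on C6, which is triply bonded to N5; N5 bears a formal positive charge and the terminal O4 a formal negative one. In `CN(C)/[CH:8]=[CH:7]/C#N` the double bond C7-C8 has a cyano group on C7 and a dimethylamino group on C8, placed trans to each other. The product `CC(=O)[C:6]1=[N:5][O:4][C@@H:8](N(C)C)[C@@H:7]1C#N` is a five-membered heterocycle with the acetyl group still on C6, the cyano group on C7 and the dimethylamino group on C8, next to the ring oxygen.

The changes in bonding can be listed from the drawings alone. C6-C7 forms and O4-C8 forms. C6-N5 drops to a double bond, and C7-C8 drops to a single bond. At the saddle point the reacting atoms form a ring of five atoms. The saddle point and the minima on both sides were optimised at B3LYP-D3(BJ)/def2-SVP in the gas phase, and every other level discussed below is a single point on those geometries.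

Two questions are open. How high is the barrier of this step at the level of the geometries? What does each of the other three levels give for it, and for the reaction energy?

A convention is needed for the energies: unless something else is named, an energy here is an electronic energy at B3LYP-D3(BJ)/def2-SVP in the gas phase, and a barrier is counted from the separated molecules. The optimisation level itself yields a 1.6 kcal/mol barrier in electronic energy above the separated molecules at B3LYP-D3(BJ)/def2-SVP in the gas phase. On the same geometries, the second level in the series yields an 8.4 kcal/mol barrier in electronic energy above the separated molecules at B3LYP/6-31G(d)//B3LYP-D3(BJ)/def2-SVP in the gas phase. Next in the series of names stands an 8.1 kcal/mol barrier in electronic energy above the separated molecules at M06-2X/def2-TZVP//B3LYP-D3(BJ)/def2-SVP in the gas phase. The fourth value in the series is a 4.5 kcal/mol barrier in electronic energy above the separated molecules at PBE0-D3(BJ)/def2-TZVP//B3LYP-D3(BJ)/def2-SVP in the gas phase.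

The reaction energies are taken in the same order. The optimised structures have a reaction energy in electronic energy between the separate, relaxed molecules of the two sides at B3LYP-D3(BJ)/def2-SVP in the gas phase that comes to -35.3 kcal/mol. The second level in the series has a reaction energy in electronic energy between the separate, relaxed molecules of the two sides at B3LYP/6-31G(d)//B3LYP-D3(BJ)/def2-SVP in the gas phase that comes to -31.7 kcal/mol. The third entry is a reaction energy in electronic energy between the separate, relaxed molecules of the two sides at M06-2X/def2-TZVP//B3LYP-D3(BJ)/def2-SVP in the gas phase that comes to -40.3 kcal/mol. The calculation closes this series with a reaction energy in electronic energy between the separate, relaxed molecules of the two sides at PBE0-D3(BJ)/def2-TZVP//B3LYP-D3(BJ)/def2-SVP in the gas phase that comes to -39.1 kcal/mol.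

What remains is the shift of each barrier against the level of the geometries. Set against B3LYP-D3(BJ)/def2-SVP, B3LYP/6-31G(d)//B3LYP-D3(BJ)/def2-SVP raises the barrier, counted from the separated molecules, by 6.8 kcal/mol, both in electronic energy in the gas phase. Set against B3LYP-D3(BJ)/def2-SVP, M06-2X/def2-TZVP//B3LYP-D3(BJ)/def2-SVP raises the barrier, counted from the separated molecules, by 6.5 kcal/mol, both in electronic energy in the gas phase. Set against B3LYP-D3(BJ)/def2-SVP, PBE0-D3(BJ)/def2-TZVP//B3LYP-D3(BJ)/def2-SVP raises the barrier, counted from the separated molecules, by 2.9 kcal/mol, both in electronic energy in the gas phase.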